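Notes to self on the formyl shift in `C=N[C:3](=[C:5]=O)[CH2:2][CH:4]=O>>C=N[C:3]([C:5](=O)[CH:4]=O)=[CH2:2]`. What the forecaster could see: the two drawn structures, the bonds that change, the method and the medium. What it could not see: any energy, any length, any bond order from the calculation.

Reading the drawing is quick. In `C=N[C:3](=[C:5]=O)[CH2:2][CH:4]=O` the formyl carbon C4 hangs on the methylene carbon C2. C2 is bonded to C3, and C3 carries the ketene carbon C5. In `C=N[C:3]([C:5](=O)[CH:4]=O)=[CH2:2]` the formyl group sits on C5. That means C5-C4 forms and C4-C2 breaks. C3-C2 rises to a double bond, and C5-C3 drops to a single bond. The reacting atoms C4, C2, C3 and C5 make a ring of four atoms at the saddle point.

Now the forecaster's reasoning. The forecaster thought that a four-centre shift of a carbon group is awkward. It reasoned that the carbonyl pi system of the formyl group could ease the passage, and that the ketene end would welcome the incoming carbon. The forecaster judged the product to lie well below the ketene in energy, and it reasoned that this would pull the saddle point down. For the geometry, the forecaster pictured the migrating carbon hovering about midway between its two anchor carbons. Both partial bonds should then be stretched to similar values, and the forming one was expected to be slightly the longer. The forecaster concluded that the transition state would be central.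

On to the calculation, geometry before energy. The optimised saddle point has a single imaginary frequency of 562i cm-1, and the path runs in one stage. For the new bond the structure has C5-C4 at 1.58 Å at the transition state, to be set beside C5-C4 at 1.55 Å at the product end of the path. The blind forecast of 2.10 Å for C5-C4 at the transition state is 0.52 Å longer than the calculated value. The old bond comes out as C4-C2 at 1.85 Å, against C4-C2 at 1.52 Å at the reactant end of the path. On this second length: the blind forecast of 2.00 Å for C4-C2 at the transition state is 0.15 Å longer than the calculated value and counts as a hit.

How far has each bond come? A convention to note down here: the bond orders are of Wiberg's kind, in the IAO basis and the charges are IAO charges, at B3LYP-D3(BJ)/def2-SVP. The analysis finds C5-C4 with a bond order of 0.80 at the transition state and C4-C2 with a bond order of 0.59. In terms of progress, C5-C4 stands at 86% of its change in bond order, while C4-C2 stands at 40% of its change in bond order. The two bonds that only change order show C3-C2 with a bond order of 1.13 and C5-C3 with a bond order of 0.90. Averaged, the two forming and breaking bonds have made 63% of their change in bond order on average. As to where the saddle point sits on the path, the blind forecast that the transition state would be central does not hold: this is a late transition state.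

Worth keeping for the imaginary mode: C4-C2 makes up 94% of the stretching of the two forming and breaking bonds in the imaginary mode.

Energies close the notes. The convention: barriers are counted from the minimum at the reactant end of the path; unless something else is named they are given in electronic energy, in the gas phase, at ωB97M-V/def2-TZVP//B3LYP-D3(BJ)/def2-SVP. The two ends of the path are linked by a reaction energy in electronic energy between the minima at the two ends of the path at ωB97M-V/def2-TZVP//B3LYP-D3(BJ)/def2-SVP in the gas phase that comes to -1.2 kcal/mol. At this level the product and the ketene lie closer in energy than the forecaster judged. The climb to the four-atom ring is a barrier of 64.5 kcal/mol in electronic energy above the minimum at the reactant end of the path at ωB97M-V/def2-TZVP//B3LYP-D3(BJ)/def2-SVP in the gas phase. The blind forecast of 38.0 kcal/mol for the barrier in electronic energy above the minimum at the reactant end of the path at ωB97M-V/def2-TZVP//B3LYP-D3(BJ)/def2-SVP in the gas phase lies 26.5 kcal/mol under the calculated value.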